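A: Take the bonds in `c1c(Cl)ccc2c1nccc2-n1nnc(c1)[CH:2]=[O:6].C12CCCN2[C:9]N(c2ccccc2)N=1.CO>>c1n(nnc1[C@@H:2]([c:9]1n2c(n[n+]1-c1ccccc1)CCC2)[O-:6])-c1c2ccc(Cl)cc2ncc1.CO`. C2-C9 forms, between the aldehyde carbon of the substrate and the carbene carbon of the phenyltriazolylidene. O6-C2 becomes single. The drawing shows no bond that breaks.

B: What sits on the reacting atoms?

A: C2 carries a hydrogen and O6, and it is joined to a carbon of the ring with three nitrogens. C9 stands between two ring nitrogens, and one of these bears the phenyl group. In the product, O6 carries a negative charge, the nitrogen with the phenyl group carries a positive one, and C2 is a stereocentre. The methanol is drawn unchanged on both sides.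

The drawing shows an addition of an N-heterocyclic carbene to an aldehyde, with methanol beside the oxygen.

B: What do C2-C9 and O6-C2 look like at the saddle point?

A: Bond orders are of Wiberg's kind, by GFN2-xTB. The optimised saddle point has C2-C9 measuring 2.03 Å in the transition structure and a bond order of 0.41 for C2-C9. For the carbon-oxygen bond, the same structure has a bond order of 1.52 for O6-C2.

B: And the new bond in the product?

A: There the computation returns C2-C9 at 1.52 Å at the path's product end.

B: How large is the barrier, and where does the step finish?

A: The scale is gas-phase electronic energy, from the path's first minimum; at the reactant end the molecules form a single complex. The neural network potential OrbMol v2 produced both geometries and energies. The potential imitates ωB97M-V/def2-TZVPD. A small network trained on related steps at the potential's target DFT level corrected each electronic energy. The computation shows a barrier that comes to 8.1 kcal/mol. For the step as a whole, the computed result is a reaction energy of -0.1 kcal/mol from the first minimum to the last, with the products still together as one complex. Just one starting conformer and arrangement of the partners was followed. A hydrogen bond that is not drawn joins a hydroxyl hydrogen of the methanol to O6 at all three points.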